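Look at the reactant, `C[N:8](O)[CH2:4][N:9]=[C:5](N)N`, and see what sits on the reacting atoms. N8 carries a methyl group and a hydroxyl group, and it is bonded to the methylene carbon C4. C4 is bonded in turn to N9, and N9 is doubly bonded to C5, a carbon that bears two amino groups. Now look at the product, `C[N:8](O)[C:5](N)(N)[N:9]=[CH2:4]`. Where has N8 gone? It has left C4 and sits on C5, with its methyl and hydroxyl groups still attached.

Which bonds have to change for that? C4-N8 breaks and N8-C5 forms. In the drawn structures C5-N9 drops to a single bond, and C4-N9 rises to a double bond. How many atoms take part? Four: N8, C4, N9 and C5, and at the saddle point these reacting atoms form a ring of four atoms.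

Two questions are open now. How high is the barrier of this migration? And how much does the number move when the level changes while the structures stay as they are? You need a convention to begin with: energies are given in electronic energy at B3LYP-D3(BJ)/def2-SVP in the gas phase, unless something else is named, and a barrier is counted from the minimum at the reactant end of the path.

At the level where the structures were optimised, the calculation gives a barrier in electronic energy above the minimum at the reactant end of the path at B3LYP-D3(BJ)/def2-SVP in the gas phase that comes to 57.4 kcal/mol. For the way from reactant to product it gives a reaction energy in electronic energy between the minima at the two ends of the path at B3LYP-D3(BJ)/def2-SVP in the gas phase that comes to 17.1 kcal/mol.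

What comes next in the order of the names? Single points on those structures. The calculation then gives a barrier in electronic energy above the minimum at the reactant end of the path at B3LYP/def2-SVP//B3LYP-D3(BJ)/def2-SVP in the gas phase that comes to 59.1 kcal/mol. As for the shift, going from B3LYP-D3(BJ)/def2-SVP to B3LYP/def2-SVP//B3LYP-D3(BJ)/def2-SVP, in electronic energy in the gas phase, raises the barrier, counted from the minimum at the reactant end of the path, by 1.7 kcal/mol. The calculation also gives a reaction energy in electronic energy between the minima at the two ends of the path at B3LYP/def2-SVP//B3LYP-D3(BJ)/def2-SVP in the gas phase that comes to 18.3 kcal/mol.

Then comes the third level, again as single points, where the calculation gives a barrier in electronic energy above the minimum at the reactant end of the path at ωB97M-V/def2-TZVP//B3LYP-D3(BJ)/def2-SVP in the gas phase that comes to 57.8 kcal/mol. Between the two ends it gives a reaction energy in electronic energy between the minima at the two ends of the path at ωB97M-V/def2-TZVP//B3LYP-D3(BJ)/def2-SVP in the gas phase that comes to 15.5 kcal/mol. And the shift of the barrier? Here going from B3LYP-D3(BJ)/def2-SVP to ωB97M-V/def2-TZVP//B3LYP-D3(BJ)/def2-SVP, in electronic energy in the gas phase, moves the barrier, counted from the minimum at the reactant end of the path, by 0.5 kcal/mol, which counts as about the same.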